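Which of the two alkyne carbons ends up bonded to the carbonyl carbon when these two molecules react?

Let us begin with what the drawings show, and take it slowly. One partner is `O=[C:1]=[C:7](Cl)Cl`. Its C1 carries the oxygen and is double-bonded to C7, and C7 carries two chlorines. The other partner is `FC(F)(F)[C:5]#[C:4]C1OCCO1`. Its triple bond runs between C5 and C4. C5 carries the trifluoromethyl group, and C4 carries a ring. That ring has five atoms, two of them oxygen, and it is attached through the carbon that stands between those two oxygens. The two ends of the triple bond therefore carry different groups, and that is where your question comes from.

The carbonyl carbon C1 can bond to either end of the triple bond, and C7 then takes the other end. The two possibilities are named after the group on the alkyne carbon that meets C1: C5 is the lighter-group carbon, and C4 is the heavier-group carbon.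

On the lighter-group carbon to carbonyl carbon path, the change is `O=[C:1]=[C:7](Cl)Cl.FC(F)(F)[C:5]#[C:4]C1OCCO1>>O=[C:1]1[C:7](Cl)(Cl)[C:4](C2OCCO2)=[C:5]1C(F)(F)F`. Here C1-C5 forms and C7-C4 forms. On the heavier-group carbon to carbonyl carbon path, the change is `O=[C:1]=[C:7](Cl)Cl.FC(F)(F)[C:5]#[C:4]C1OCCO1>>O=[C:1]1[C:7](Cl)(Cl)[C:5](C(F)(F)F)=[C:4]1C1OCCO1`. Here C1-C4 forms and C7-C5 forms. Written plainly, the two products are `O=C1C(C(F)(F)F)=C(C2OCCO2)C1(Cl)Cl` and `O=C1C(C2OCCO2)=C(C(F)(F)F)C1(Cl)Cl`. Each product holds a ring of four carbons, with the oxygen outside the ring and both chlorines on one ring carbon. On both paths C7-C1 drops to a single bond, and the old triple bond remains as a double bond in the ring. The same atoms take part each time, and only the pairing of the ends differs.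

That leaves some questions open. How far apart are the reacting atoms at each transition state, and which of the two new bonds has come further? How high is each barrier? And what separates the two transition states?

We need one definition for talking about how far a bond has changed: by bond order is meant the Wiberg bond order in the IAO basis, at B3LYP-D3(BJ)/def2-SVP.

Follow the lighter-group carbon to carbonyl carbon path to its saddle point, where the optimised structure has C7-C4 at 2.92 Å and C1-C5 at 1.87 Å at the transition state of the lighter-group carbon to carbonyl carbon path. Which of the two new bonds has come further on this path? At the transition state of the lighter-group carbon to carbonyl carbon path, C1-C5 is further along than C7-C4.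

Now do the same for the heavier-group carbon to carbonyl carbon path, whose saddle point has C7-C5 at 2.99 Å and C1-C4 at 1.78 Å at the transition state of the heavier-group carbon to carbonyl carbon path. And which bond has come further here? At the transition state of the heavier-group carbon to carbonyl carbon path, C1-C4 is further along than C7-C5.

With both saddle points in view, we can turn to their heights. The level is ωB97M-V/def2-TZVP//B3LYP-D3(BJ)/def2-SVP in the gas phase, the energies are given in electronic energy and a barrier is counted from the separated molecules, unless something else is named. Setting the two paths side by side, going from the lighter-group carbon to carbonyl carbon path to the heavier-group carbon to carbonyl carbon path raises the barrier in electronic energy above the separated molecules at ωB97M-V/def2-TZVP//B3LYP-D3(BJ)/def2-SVP in the gas phase by 4.4 kcal/mol, from 17.3 kcal/mol to 21.7 kcal/mol. That brings us to the answer to your question: the lighter-group carbon to carbonyl carbon path is favoured over the heavier-group carbon to carbonyl carbon path, of the paths computed.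

What sets the two transition states apart? Look at how far the forming bonds have come: the mean share of their change in bond order that the two forming bonds have made at the transition state of the heavier-group carbon to carbonyl carbon path, 31%, is larger than that at the transition state of the lighter-group carbon to carbonyl carbon path, 25%. How evenly are the two new bonds shared out along the way? In the calculation, the synchronicity at the transition state of the lighter-group carbon to carbonyl carbon path, 0.36, and that at the transition state of the heavier-group carbon to carbonyl carbon path, 0.39, are about the same. Where do the saddle points stand along their paths? The transition state is early in both paths.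

And what about the two ring products? For these, the reaction energy in electronic energy between the separate, relaxed molecules of the two sides at ωB97M-V/def2-TZVP//B3LYP-D3(BJ)/def2-SVP in the gas phase on the lighter-group carbon to carbonyl carbon path, -58.4 kcal/mol, and that on the heavier-group carbon to carbonyl carbon path, -58.0 kcal/mol, are about the same. You can set the gap between the barriers beside the one at the geometry's own level: the barrier in electronic energy above the separated molecules at B3LYP-D3(BJ)/def2-SVP in the gas phase on the heavier-group carbon to carbonyl carbon path, 12.0 kcal/mol, is higher than that on the lighter-group carbon to carbonyl carbon path, 10.1 kcal/mol.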